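What is the barrier of the step `[cH:5]1[cH:6][n:9][n:10][cH:1][n:4]1.CC(=O)O[CH:11]=[C:3](C)C>>CC(=O)O[C@H:11]1[C@H:6]2[CH:5]=[N:4][C@H:1]([N:10]=[N:9]2)[C:3]1(C)C`, and how far does that number differ from level to level on one set of structures?

Two bonds have to be made, C6-C11 and C1-C3, and no bond of either molecule breaks outright. C6 and C1 stand opposite each other in the six-membered ring of `[cH:5]1[cH:6][n:9][n:10][cH:1][n:4]1`. C11 carries the oxygen of the ester group in `CC(=O)O[CH:11]=[C:3](C)C`, and C3 carries the two methyl groups. As the new bonds close, C11-C3 drops to a single bond, and so do C6-N9, N10-C1, C5-C6 and C1-N4. N9-N10 rises to a double bond, and C5-N4 rises to a double bond. In the product, C6 and C1 are linked by three bridges of two atoms each: C5 and N4, N9 and N10, C11 and C3.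

The step drawn here, read from left to right, is a Diels-Alder reaction of an azine with an alkene.

The saddle point and the minima on both sides were optimised at B3LYP-D3(BJ)/def2-SVP, and each other level is a single point on those structures. What does each of the other levels do to the barrier of this one saddle point? What height does each level then give? The level here is B3LYP-D3(BJ)/def2-SVP in the gas phase and the kind of energy electronic energy, save where another is named; a barrier is measured from the separated molecules.

Take the change of basis set first, with the functional kept: from B3LYP-D3(BJ)/def2-SVP to B3LYP-D3(BJ)/def2-TZVP//B3LYP-D3(BJ)/def2-SVP the barrier, counted from the separated molecules, rises by 5.0 kcal/mol; both barriers are in electronic energy in the gas phase. Then the basis set stays as it was and another functional comes in: from B3LYP-D3(BJ)/def2-SVP to PBE0-D3(BJ)/def2-SVP//B3LYP-D3(BJ)/def2-SVP the barrier, counted from the separated molecules, falls by 3.5 kcal/mol; both barriers are in electronic energy in the gas phase. A third functional on that basis set makes the remaining case: from B3LYP-D3(BJ)/def2-SVP to ωB97X-D/def2-SVP//B3LYP-D3(BJ)/def2-SVP the barrier, counted from the separated molecules, rises by 2.4 kcal/mol; both barriers are in electronic energy in the gas phase.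

Now the heights themselves, in the same order, beginning from the level of the optimisation. For the optimised structures, the calculation yields a barrier above the separated molecules, in electronic energy at B3LYP-D3(BJ)/def2-SVP in the gas phase that comes to 18.0 kcal/mol. The change of basis set leaves the saddle point with a barrier above the separated molecules, in electronic energy at B3LYP-D3(BJ)/def2-TZVP//B3LYP-D3(BJ)/def2-SVP in the gas phase that comes to 23.0 kcal/mol. The second functional assigns it a barrier above the separated molecules, in electronic energy at PBE0-D3(BJ)/def2-SVP//B3LYP-D3(BJ)/def2-SVP in the gas phase that comes to 14.5 kcal/mol. The third functional assigns it a barrier above the separated molecules, in electronic energy at ωB97X-D/def2-SVP//B3LYP-D3(BJ)/def2-SVP in the gas phase that comes to 20.4 kcal/mol.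

How does the step end, with `CC(=O)O[C@H]1[C@H]2C=N[C@H](N=N2)C1(C)C` set against `c1cnncn1` and `CC(=O)OC=C(C)C`? The level of the optimisation arrives at a reaction energy between the separate, relaxed molecules of the two sides, in electronic energy at B3LYP-D3(BJ)/def2-SVP in the gas phase that comes to -12.4 kcal/mol. The change of basis set brings a reaction energy between the separate, relaxed molecules of the two sides, in electronic energy at B3LYP-D3(BJ)/def2-TZVP//B3LYP-D3(BJ)/def2-SVP in the gas phase that comes to -6.6 kcal/mol. The second functional assigns the step a reaction energy between the separate, relaxed molecules of the two sides, in electronic energy at PBE0-D3(BJ)/def2-SVP//B3LYP-D3(BJ)/def2-SVP in the gas phase that comes to -21.0 kcal/mol. The third functional assigns it a reaction energy between the separate, relaxed molecules of the two sides, in electronic energy at ωB97X-D/def2-SVP//B3LYP-D3(BJ)/def2-SVP in the gas phase that comes to -18.2 kcal/mol. Outside that comparison, ωB97M-V/def2-TZVP, which benchmarks usually find more accurate, gives this step a reaction energy of -17.7 kcal/mol on the same geometries. ωB97M-V/def2-TZVP also gives this step a barrier of 21.6 kcal/mol, though there it is not clearly the better level.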